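I start with what the forecaster could see: the two structures, the list of bonds that change, the level and the medium. It saw no energy, no length, no bond order. I put myself in the same seat and read the drawing.

The reactant is `C=[C:1]=[C:7]([C-:3]=[NH2+:6])[C:9](C)=O`. C7 carries three things: the cumulated chain through C1, the acetyl carbon C9, and C3. C3 is drawn with a negative formal charge. Its neighbour N6 is drawn with a positive one. The product is `C=[C:1]=[C:7]=[C:3]([C:9](C)=O)[NH2:6]`. Now the acetyl group stands on C3, and both formal charges are gone. So the bookkeeping is short. C9-C3 forms. C9-C7 breaks. The acetyl group moves from one carbon to the next. C9, C7 and C3 make a ring of three atoms on the way.

Now the forecaster's reasoning. The forecaster pictured the lone pair on C3 attacking the carbonyl carbon C9 while C9-C7 loosened. It reasoned that a carbanion and a carbonyl carbon placed side by side should meet a low intrinsic barrier. The forecaster judged the charge-separated reactant to be high in energy, so that the step should run strongly downhill to the neutral product. It reasoned that such a release of energy would push the transition state toward the reactant side, so that the transition state would be early. There the forecaster expected the new bond to be still long. It expected the old bond to be stretched only a little beyond a normal single bond. In the forecaster's view C9 would still stand closer to C7 than to C3.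

I turn to the geometry. How long is the new bond at the saddle point? The calculation gives C9-C3 measuring 1.93 Å at the transition state. On this length: the forecast of 2.00 Å for C9-C3 is 0.07 Å longer than the calculated value and counts as a hit. Next the bond that goes. The calculation puts C9-C7 measuring 1.52 Å at the reactant end of the path, and then finds C9-C7 measuring 1.80 Å at the transition state. On this length: the forecast of 1.65 Å for C9-C7 is 0.15 Å shorter than the calculated value and counts as a hit.

Next question: what does the motion through the saddle point look like? The calculation finds a single imaginary frequency of 537i cm-1. Within that mode, of the stretching of the two forming and breaking bonds in the imaginary mode, C9-C3 makes up 51%.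

Now the height. I need a convention for energies, and I fix it once: unless something else is named, an energy here is an electronic energy at ωB97M-V/def2-TZVP on geometries from B3LYP-D3(BJ)/def2-SVP in the gas phase, and a barrier is counted from the minimum at the reactant end of the path. The calculation gives a reaction energy of -17.4 kcal/mol in electronic energy between the minima at the two ends of the path at ωB97M-V/def2-TZVP//B3LYP-D3(BJ)/def2-SVP in the gas phase. For the climb it gives a barrier in electronic energy above the minimum at the reactant end of the path at ωB97M-V/def2-TZVP//B3LYP-D3(BJ)/def2-SVP in the gas phase that comes to 36.5 kcal/mol. On the barrier: the blind forecast of 10.0 kcal/mol for the barrier in electronic energy above the minimum at the reactant end of the path at ωB97M-V/def2-TZVP//B3LYP-D3(BJ)/def2-SVP in the gas phase lies 26.5 kcal/mol under the calculated value.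

One question is left. Where on the path does the saddle point stand? For that I need bond orders, and again a convention: by bond order is meant the Wiberg bond order in the IAO basis, by charge the IAO charge, at B3LYP-D3(BJ)/def2-SVP. The calculation finds C9-C3 with a bond order of 0.42 at the transition state and C9-C7 with a bond order of 0.51. Counted as progress, C9-C3 stands at 41% of its change in bond order, and C9-C7 stands at 49% of its change in bond order. For the pair, on average the two forming and breaking bonds stand at 45% of their change in bond order. On the position of the saddle point: the blind forecast that the transition state would be early does not hold: the saddle point is central.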